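`C/[N+:4]([CH2-:1])=[CH:5]\C#N.C[C:9](C=O)=[CH2:7]>>C[N:4]1[CH2:1][CH2:7][C@@:9](C)(C=O)[C@H:5]1C#N`

`C/[N+:4]([CH2-:1])=[CH:5]\C#N.C[C:9](C#N)=[CH2:7]>>C[N:4]1[CH2:1][CH2:7][C@@:9](C)(C#N)[C@H:5]1C#N`

The two reactions shown share their class: either one, taken from left to right as drawn, is a 1,3-dipolar cycloaddition of an azomethine ylide to an alkene.

Notes to self. Shared by both reactions: the left-hand side pairs one azomethine ylide with an alkene, and the ylide is identical for the formyl member and the cyano member. In it N4 carries a methyl group and a formal positive charge, C1 is a methylene end with the formal negative charge, and C5 bears a cyano group and is double-bonded to N4. The alkene has a methylene end, C7, double-bonded to C9, and C9 carries a methyl group and the one group that varies. The right-hand side is one neutral molecule with a five-membered ring holding one nitrogen. Round the ring: N4, C1, C7, C9, C5. New on the right in both members: C5-C9 and C1-C7, two bonds formed. C9-C7 drops to a single bond, the carbon-nitrogen double bond is a single bond on the right too, and the formal charges are gone. Now the change: the formyl member has a formyl group on C9, the cyano member a cyano group on C9. That group sits directly on an atom whose bonds change, on each side: on an alkene carbon at left, on a ring carbon bonded to C5 and C7 at right.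

Both reaction energies are defined alike: the difference between the separate, relaxed molecules of the two sides, with the left-hand side subtracted; reactants and products keep the structures optimised at B3LYP-D3(BJ)/def2-SVP, at whichever level their energy is computed; neither the kind of energy nor the medium changes: each number is an electronic reaction energy in the gas phase; which member has the lower, that is the more negative, reaction energy is said only for differences above 1.0 kcal/mol.

Taken at M06-2X/def2-TZVP, the reaction energy is -54.6 kcal/mol in the formyl member's case and -56.0 kcal/mol in the cyano member's; the difference comes to 1.4 kcal/mol, and the lower value belongs to the cyano member.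

At ωB97M-V/def2-TZVP the reaction energy of the formyl member is -59.4 kcal/mol and that of the cyano member -60.9 kcal/mol; the difference comes to 1.5 kcal/mol, and the lower value belongs to the cyano member.

On paper, the cyano member's reaction forwards and the formyl member's backwards add up to an exchange, whose energy is the cyano member's reaction energy less the formyl member's.

Between M06-2X/def2-TZVP and ωB97M-V/def2-TZVP the shifts in reaction energy are -4.8 kcal/mol for the formyl member, -4.9 kcal/mol for the cyano member: the difference goes from -1.4 kcal/mol to -1.5 kcal/mol, a change of 0.1 kcal/mol.

In this class, where 603 pairs of 487 reactions are counted, the median sizes are 4.4 kcal/mol for the shift of a reaction energy and 0.3 kcal/mol for the change of a difference; in eight pairs out of ten the change stays at 0.7 kcal/mol or less; a lower member is named at M06-2X/def2-TZVP in 473 pairs; at ωB97M-V/def2-TZVP that member stays lower in 445, gives way in none, and the call is too close in 28; this pair was itself counted for the class.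

Looking ahead to the next pair of this class, the difference at M06-2X/def2-TZVP is kept as the estimate at ωB97M-V/def2-TZVP, with 0.7 kcal/mol either way covering eight cases out of ten; the ranking is kept in 445 of 473 ranked pairs; for a single reaction energy the median shift is 4.4 kcal/mol: at least twice a difference's 0.3 kcal/mol; whether either level is right in itself, these counts do not say.

This pair's own difference changes by 0.1 kcal/mol between the two settings, within the rule's 0.7 kcal/mol; the ranking is the same both times: the cyano member lies lower at M06-2X/def2-TZVP and at ωB97M-V/def2-TZVP.

How often such an estimate holds was counted on some computed cases of the class; for further cases it may hold less often.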